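In the step `Clc1ccc([N:6]=[N+:9]=[N-:8])cc1.CCO[C:3](C)=[CH2:2]>>CCO[C@:3]1(C)[N:8]=[N:9][N:6](c2ccc(Cl)cc2)[CH2:2]1`, N6 of the azide carries a phenyl ring with chlorine para to it, N8 at the open end carries no substituent, and N9 stands between them. On the alkene, C3 carries an ethoxy group and a methyl group, while C2 is a methylene end. Two bonds form: N6-C2 joins the aryl-bearing nitrogen to the methylene end, and N8-C3 joins the terminal nitrogen to the carbon with the ethoxy and methyl groups. N6-N9 drops to a single bond, and so does C2-C3. The product holds a ring of five atoms: C3, N8, N9, N6 and C2.

As drawn, from left to right, this step is a 1,3-dipolar cycloaddition of an azide to an alkene.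

The saddle point and the minima on both sides were optimised at B3LYP-D3(BJ)/def2-SVP, and at the saddle point the reacting atoms form a ring of five atoms. Every other level discussed here is a single point on those geometries. How high is the barrier at the geometry's own level? What does each of the other levels return for this saddle point, and what reaction energy does each assign to the step?

What follows is electronic energy at B3LYP-D3(BJ)/def2-SVP in the gas phase, with each barrier counted from the separated molecules, wherever nothing else is named. For the geometry's own level, the calculation finds a barrier of 19.5 kcal/mol at B3LYP-D3(BJ)/def2-SVP in the gas phase, in electronic energy, above the separated molecules. The step as a whole comes out with a reaction energy of -25.3 kcal/mol at B3LYP-D3(BJ)/def2-SVP in the gas phase, in electronic energy, between the separate, relaxed molecules of the two sides.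

Two further levels share the basis set of the geometry's own level. The first of them returns a barrier of 26.7 kcal/mol at B3LYP/def2-SVP//B3LYP-D3(BJ)/def2-SVP in the gas phase, in electronic energy, above the separated molecules. For the complete step, the computed value is a reaction energy of -18.6 kcal/mol at B3LYP/def2-SVP//B3LYP-D3(BJ)/def2-SVP in the gas phase, in electronic energy, between the separate, relaxed molecules of the two sides. At B3LYP-D3(BJ)/def2-SVP, in electronic energy, the D3(BJ) dispersion term lowers the barrier, counted from the separated molecules, by 7.2 kcal/mol.

The second of the pair yields a barrier of 24.6 kcal/mol at ωB97X-D/def2-SVP//B3LYP-D3(BJ)/def2-SVP in the gas phase, in electronic energy, above the separated molecules. Its value for the complete step is a reaction energy of -32.0 kcal/mol at ωB97X-D/def2-SVP//B3LYP-D3(BJ)/def2-SVP in the gas phase, in electronic energy, between the separate, relaxed molecules of the two sides. In electronic energy in the gas phase, the change from B3LYP-D3(BJ)/def2-SVP to ωB97X-D/def2-SVP//B3LYP-D3(BJ)/def2-SVP raises the barrier, counted from the separated molecules, by 5.1 kcal/mol.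

Two levels remain, each with a basis set of its own. The first of these assigns a barrier of 25.5 kcal/mol at M06-2X/6-311+G(d,p)//B3LYP-D3(BJ)/def2-SVP in the gas phase, in electronic energy, above the separated molecules. It pairs this with a reaction energy of -28.8 kcal/mol at M06-2X/6-311+G(d,p)//B3LYP-D3(BJ)/def2-SVP in the gas phase, in electronic energy, between the separate, relaxed molecules of the two sides. In electronic energy in the gas phase, the change from B3LYP-D3(BJ)/def2-SVP to M06-2X/6-311+G(d,p)//B3LYP-D3(BJ)/def2-SVP raises the barrier, counted from the separated molecules, by 6.0 kcal/mol.

The last level in the series returns a barrier of 26.5 kcal/mol at ωB97M-V/def2-TZVP//B3LYP-D3(BJ)/def2-SVP in the gas phase, in electronic energy, above the separated molecules. Beside it stands a reaction energy of -28.3 kcal/mol at ωB97M-V/def2-TZVP//B3LYP-D3(BJ)/def2-SVP in the gas phase, in electronic energy, between the separate, relaxed molecules of the two sides. In electronic energy in the gas phase, the change from B3LYP-D3(BJ)/def2-SVP to ωB97M-V/def2-TZVP//B3LYP-D3(BJ)/def2-SVP raises the barrier, counted from the separated molecules, by 7.0 kcal/mol.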